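`C[C:3]#[C:8]C.Fc1c(F)c(F)c([S:7][OH:4])c(F)c1F>>C/[CH:3]=[C:8](\C)[S@:7](c1c(F)c(F)c(F)c(F)c1F)=[O:4]`

`C[C:3]#[C:8]C.CC(C)[S:7][OH:4]>>CC(C)[S@@:7](/[C:8](C)=[CH:3]/C)=[O:4]`

One class holds both reactions shown: taken from left to right as drawn, either one is a syn addition of a sulfenic acid to an alkyne over five centres, giving the vinyl sulfoxide.

Both reactions start from the same alkyne: a chain of four carbons in which C3 and C8 are joined by a triple bond, each of them carrying one methyl group. The second molecule on the left-hand side is in both cases a sulfenic acid, in which S7 is bonded to O4 and O4 carries H4. On the right-hand side of each reaction stands one molecule, the vinyl sulfoxide. In both members, that molecule has two bonds that the left-hand side lacks: C3-H4, which puts a hydrogen on C3, and C8-S7, which joins the alkyne's carbon to sulfur. O4-H4 is gone. C3-C8 is drawn as a double bond on the right-hand side, and the sulfur-oxygen bond, single on the left-hand side, is drawn as a double bond there.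

The one group that is changed is the group on S7. The pentafluorophenyl member has a pentafluorophenyl ring there, bonded through a ring carbon; the isopropyl member has an isopropyl group, bonded through its central carbon. On both sides of each reaction this group sits directly on S7, an atom whose bonds change. On the right-hand side, S7 stands between the group and C8.

Lower means further towards the negative; at 1.0 kcal/mol or less apart, two reaction energies are too close to call; both reaction energies are defined alike: the difference between the separate, relaxed molecules of the two sides, with the left-hand side subtracted; the structures of reactants and products were optimised once, in the gas phase, and both media use them; what is compared throughout is the electronic reaction energy at B3LYP-D3(BJ)/def2-SVP.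

For the reaction energy in the gas phase the calculation returns -19.3 kcal/mol for the pentafluorophenyl member and -24.1 kcal/mol for the isopropyl member: a difference of 4.8 kcal/mol, and the isopropyl member lies lower.

The pentafluorophenyl member has a reaction energy of -19.1 kcal/mol in a conductor-like polarizable continuum model of toluene, the isopropyl member one of -23.7 kcal/mol; the difference comes to 4.6 kcal/mol, and the lower value belongs to the isopropyl member.

The difference, the isopropyl member's reaction energy less the pentafluorophenyl member's, is what a formal exchange would cost or give: the isopropyl member's reaction forwards together with the pentafluorophenyl member's backwards.

The step from the gas phase to the conductor-like model of toluene changes the reaction energy of the pentafluorophenyl member by +0.2 kcal/mol and that of the isopropyl member by +0.4 kcal/mol; the difference reads -4.8 kcal/mol in the gas phase and -4.6 kcal/mol in the conductor-like model of toluene and so changes by 0.2 kcal/mol.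

The count for this class covers 217 pairs built from 172 reactions: 0.3 kcal/mol is the median size of a difference's change, 0.5 kcal/mol that of a reaction energy's shift; in eight pairs out of ten the change is 0.5 kcal/mol or less; a lower member can be named in the gas phase in 144 pairs: in the conductor-like model of toluene the same member is lower in 137, the other in none, and the call is too close in 7; this pair is part of that count.

If a further pair from the class is to be judged, no correction is applied: the difference in the gas phase is taken over in the conductor-like model of toluene, and eight times out of ten that misses by 0.5 kcal/mol or less; of the 144 ranked pairs the ranking survives in 137; one reaction energy alone shifts by 0.5 kcal/mol in the median, more than the 0.3 kcal/mol of a difference but short of double; the counts compare one setting with the other and give no verdict on the continuum model.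

For this pair the rule is off by 0.2 kcal/mol, a miss within the 0.5 kcal/mol that covers eight pairs in ten; the isopropyl member stays the lower member, in the gas phase and in the conductor-like model of toluene.

How often such an estimate holds was counted on some computed cases of the class; for further cases it may hold less often.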